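`CC(C)(C)[C:10]1=[CH:5][C@:4]2(C(F)(F)F)[C:8](=O)[O:11][C@H:9]1[CH:1]=[CH:6]2>>O=[C:8]=[O:11].CC(C)(C)[c:10]1[cH:9][cH:1][cH:6][c:4](C(F)(F)F)[cH:5]1`

`CO[C:10]1=[CH:5][C@@:4]2(C(F)(F)F)[C:8](=O)[O:11][C@@H:9]1[CH:1]=[CH:6]2>>O=[C:8]=[O:11].CO[c:10]1[cH:9][cH:1][cH:6][c:4](C(F)(F)F)[cH:5]1`

The two reactions shown share their class: either one, taken from left to right as drawn, is a retro-Diels-Alder loss of carbon dioxide from the bicyclic adduct of a 2-pyrone and an alkyne.

The single change between the two structures is the group on C10: a tert-butyl group in the tert-butyl member, a methoxy group in the methoxy member. The left-hand side of each reaction holds one bicyclic molecule. Its bridgehead atoms are C4 and C9, and three two-atom bridges join them: C5 and C10, C1 and C6, and the ester unit of C8 and O11. The right-hand side holds two molecules: carbon dioxide, which contains C8 and O11, and a benzene ring built from C10, C9, C1, C6, C4 and C5. Two bonds break, the same two in both members: C4-C8 and C9-O11. No bond forms between atoms that are unbonded on the left-hand side. O11-C8 rises to a double bond. C4-C6, C4-C5, C1-C9 and C9-C10 each gain double-bond character. C6-C1 and C5-C10 are drawn double on the left-hand side and as bonds of the benzene ring on the right-hand side. The varied group stands on C10 on both sides. C10 is an end of neither broken bond. It is next to C9, an end of the broken C9-O11 bond, and C5 lies between C10 and C4, an end of the broken C4-C8 bond.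

Structures are not part of the comparison: reactants and products are the gas-phase ones in both media; a reaction energy is, for both members, the difference between the separate, relaxed molecules of the two sides, left-hand side subtracted from right-hand side; two reaction energies within 1.0 kcal/mol of each other are too close to call; otherwise the more negative one is named as the lower; the four reaction energies are electronic energies, computed at B3LYP-D3(BJ)/def2-SVP.

In the gas phase, -46.5 kcal/mol is computed as the reaction energy of the tert-butyl member, -48.5 kcal/mol as that of the methoxy member; the two differ by 2.0 kcal/mol, with the methoxy member the lower.

The reaction energies in a conductor-like polarizable continuum model of acetonitrile are -43.4 kcal/mol (the tert-butyl member) and -45.7 kcal/mol (the methoxy member): the methoxy member is lower in reaction energy by 2.3 kcal/mol.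

Subtracting the tert-butyl member's reaction energy from the methoxy member's gives the energy of a formal exchange: the methoxy member's reaction forwards, the tert-butyl member's backwards.

Between the gas phase and the conductor-like model of acetonitrile the shifts in reaction energy are +3.1 kcal/mol for the tert-butyl member, +2.8 kcal/mol for the methoxy member; the difference was -2.0 kcal/mol and becomes -2.3 kcal/mol: a change of 0.3 kcal/mol.

From 245 reactions of this class 326 pairs were formed and counted: the median shift of a reaction energy is 3.1 kcal/mol in size, the median change of a difference 0.3 kcal/mol; eight in ten differences change by 0.5 kcal/mol or less; a lower member is named in the gas phase in 247 pairs; in the conductor-like model of acetonitrile that member stays lower in 234, gives way in none, and the call is too close in 13; this pair is part of that count.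

For a pair of the class that was not counted, the difference in the gas phase is kept as the estimate in the conductor-like model of acetonitrile, with 0.5 kcal/mol either way covering eight cases out of ten; the ranking is kept in 234 of 247 ranked pairs; the 0.3 kcal/mol of a difference compares with 3.1 kcal/mol for a reaction energy on its own: at least double; the counts compare one setting with the other and give no verdict on the continuum model.

This pair's own difference changes by 0.3 kcal/mol between the two settings, within the rule's 0.5 kcal/mol; the methoxy member stays the lower member, in the gas phase and in the conductor-like model of acetonitrile.

How often such an estimate holds was counted on some computed cases of the class; for further cases it may hold less often.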